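Notes to self on this proton step. The forecaster saw the structures, the bonds that change, the level, the medium and what was asked; it saw no energy, no length and no bond order from the calculation.

The reaction as drawn: `C([C@H](C(=O)N1CCOCC1)[NH2+:6][C@:2](C)(Oc1ccccc1)[O-:1])CCCN.[nH:3]1[c:4](=[O:7])cccc1>>c1ccccc1O[C@@:2]([NH:6][C@H](CCCCN)C(N1CCOCC1)=O)([OH:1])C.c1c[n:3][c:4]([OH:7])cc1`

Reading the left side: in the substrate, C2 carries a methyl group, an oxygen bearing a phenyl ring, N6 and O1. O1 has the negative charge, N6 has the positive one, and H6 is bonded to N6. The pyridone is a six-membered ring with H3 on N3 and O7 double-bonded to C4. On the right, O1 carries the former H3, N6 is neutral, the former H6 is bonded to O7 and N3 has no hydrogen. Two bonds form, O1-H3 and H6-O7. Two break, N6-H6 and N3-H3. O7-C4 becomes a single bond. What happens here is a proton relay through 2-pyridone that turns a zwitterionic tetrahedral adduct into the neutral form.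

The forecaster reasoned that the charge-separated substrate would be very high in energy in the gas phase. It reasoned that the oxyanion would be far more basic than anything nearby. It thought that the ammonium would be a strong acid towards O7. O7 should become more basic once N3 gives up its proton. Both transfers should run downhill because charge would be annihilated. The barrier should be mostly the cost of tightening the ring of partners and moving the first proton. The forecaster expected H3 to be largely on O1 at the saddle because the basicity drive would be greatest there. H6 was expected to remain nearer N6 or roughly in flight towards O7, with H6-O7 not yet a formed bond. It guessed one figure for the barrier and one for each of these two distances.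

The source of both geometries and energies is OrbMol v2, a neural network potential. Counting starts at the reactant-side minimum, in gas-phase electronic energy; at the reactant end the molecules lie together as a single complex.

Now the height of the step. The calculation finds a barrier that comes to 4.5 kcal/mol. The blind guess of 3.0 kcal/mol for the barrier lay 1.5 kcal/mol too low. Next comes a reaction energy of -4.5 kcal/mol from start to end of the path, with the products still together as one complex. The start is one located arrangement of the partners, in one conformer, which need not be the lowest.

On geometry, the computed structure shows N6-H6 measuring 1.04 Å in the path's first minimum and an N3-H3 distance of 1.05 Å in the path's first minimum. Then, N3-H3 at the saddle point, 1.35 Å, is longer than N6-H6, 1.11 Å. Wiberg bond orders come from GFN2-xTB. The saddle point shows N6-H6 with a bond order of 0.68 at the transition state and N3-H3 with a bond order of 0.35. The two carbon-oxygen bonds come with C2-O1 with a bond order of 1.14 and O7-C4 with a bond order of 1.38.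

For the two new bonds, the product has O1-H3 measuring 0.99 Å at the end of the path and an H6-O7 distance of 0.99 Å at the product end. On O1, the saddle point has O1-H3 with a bond order of 0.51 in the transition state and an O1-H3 distance of 1.15 Å in the transition state. The guess of 1.06 Å for O1-H3 ended up 0.09 Å too short. On O7, it has H6-O7 with a bond order of 0.20 and an H6-O7 distance of 1.48 Å at the saddle. The guess of 1.40 Å for H6-O7 ended up 0.08 Å too short. The potential mimics ωB97M-V/def2-TZVPD. To match DFT on similar steps, the energy of the saddle point was lowered by three tenths of a kcal/mol. Zero-point energy is left out of the electronic energies, and a hydrogen moves in this step.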